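Note to self: start from the drawing, then ask what the two possible pairings change.

The ring partner is `O=C1CC[N+:2](=[CH2:1])[N-:4]1`. It is a five-membered ring with two adjacent nitrogens, a carbonyl group and two methylene groups. Outside the ring sits a methylene end, C1, drawn double-bonded to N2, and N2 carries the formal plus charge. N4 carries the formal minus charge and is bonded to N2 and to the carbonyl carbon. C1 carries just its two hydrogens, while N4 has the carbonyl group right beside it.

The other molecule is the alkyne `C[C:6]#[C:7]CC#N`. C6 bears a methyl group. C7 bears a cyanomethyl group, with one saturated carbon between the cyano group and the triple bond.

C1 and N4 are the ends that can bond to the alkyne, and C6 and C7 can meet them in two ways. Path 1 is `O=C1CC[N+:2](=[CH2:1])[N-:4]1.C[C:6]#[C:7]CC#N>>C[C:6]1=[C:7](CC#N)[N:4]2C(=O)CC[N:2]2[CH2:1]1`: C1-C6 forms and N4-C7 forms, and the cyanomethyl group ends up on the carbon bonded to N4. Path 2 is `O=C1CC[N+:2](=[CH2:1])[N-:4]1.C[C:6]#[C:7]CC#N>>C[C:6]1=[C:7](CC#N)[CH2:1][N:2]2CCC(=O)[N:4]21`: C1-C7 forms and N4-C6 forms, and the methyl group ends up on the carbon bonded to N4. On either path C1-N2 drops to a single bond, and the triple bond of the alkyne becomes a double bond in the new ring. Each product has two five-membered rings sharing the nitrogen-nitrogen bond.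

The forecaster reasoned that C1 would be the electrophilic end of the ring partner and N4 the nucleophilic end. The forecaster thought that the methyl group would push density toward C7 and that the cyanomethyl group would pull on C7 only weakly. The forecaster judged that C7 would be the better partner for C1 and C6 the better partner for N4, which would be the pairing of path 2. The forecaster argued that the small methyl group would also sit better beside N4 and that the larger cyanomethyl group would sit better beside the open C1. The forecaster expected that path 2 would have the lower barrier.

Now the barriers. The level is ωB97M-V/def2-TZVP//B3LYP-D3(BJ)/def2-SVP in the gas phase, the energies are given in electronic energy and a barrier is counted from the separated molecules, unless something else is named. The blind forecast that path 2 would have the lower barrier does not hold: the barrier in electronic energy above the separated molecules at ωB97M-V/def2-TZVP//B3LYP-D3(BJ)/def2-SVP in the gas phase on path 2, 8.5 kcal/mol, and that on path 1, 8.9 kcal/mol, are about the same.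

Next, the transition states themselves, where bond orders and charges come in. By bond order is meant the Wiberg bond order in the IAO basis, by charge the IAO charge, at B3LYP-D3(BJ)/def2-SVP. On position along the path, the transition state is early in both paths. How far have the new bonds come? C1-C6 stands at 35% of its change in bond order at the transition state of path 1, and N4-C7 stands at 23% of its change in bond order. For the other pairing, C1-C7 stands at 36% of its change in bond order at the transition state of path 2, and N4-C6 stands at 22% of its change in bond order.

Then the two alkyne carbons. Path 1 shows a charge of -0.07 e on C6 at the transition state of path 1 and a charge of -0.03 e on C7. Path 2 shows a charge of -0.12 e on C7 at the transition state of path 2 and a charge of 0.03 e on C6. On the ring side, the two paths are about the same in the charge on C1 and the charge on N4, all at the transition state.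

Back to the two barriers, side by side: the barrier in electronic energy above the separated molecules at ωB97M-V/def2-TZVP//B3LYP-D3(BJ)/def2-SVP in the gas phase of path 1 and that of path 2 lie 0.4 kcal/mol apart, which counts as about the same. Path 2 and path 1 lie too close to name a winner.

Turning to the products, the reaction energy in electronic energy between the separate, relaxed molecules of the two sides at ωB97M-V/def2-TZVP//B3LYP-D3(BJ)/def2-SVP in the gas phase on path 2, -60.9 kcal/mol, is lower than that on path 1, -59.4 kcal/mol.

For comparison, the barrier in electronic energy above the separated molecules at B3LYP-D3(BJ)/def2-SVP in the gas phase on path 2, 3.4 kcal/mol, and that on path 1, 4.1 kcal/mol, are about the same.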